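`C[C:8](=[O:3])[CH:2]=[C:9]=[O:7].C[C:4]#[CH:5]>>C[c:8]1[o:3][cH:5][c:4](C)[c:9](=[O:7])[cH:2]1`

`Fc1c(F)c(F)c([C:8]([CH:2]=[C:9]=[O:7])=[O:3])c(F)c1F.C[C:4]#[CH:5]>>C[c:4]1[c:9](=[O:7])[cH:2][c:8](-c2c(F)c(F)c(F)c(F)c2F)[o:3][cH:5]1`

The two reactions drawn here belong to one class: read from left to right, each is a [4+2] cycloaddition of an alpha-oxoketene with an alkyne to a 4H-pyran-4-one.

In both the methyl member and the pentafluorophenyl member, the alkyne partner is the same: a three-carbon molecule with a triple bond between C4, which carries a methyl group, and C5, which carries a hydrogen at the end of the chain. The other partner keeps one skeleton in both: an alpha-oxoketene, in which the ketene carbon C9 is double-bonded to O7 and to C2, and C2 is joined to the carbonyl carbon C8, which is double-bonded to O3. The four atoms O3, C8, C2 and C9 form the chain that takes up the alkyne. Two bonds form: O3-C5 and C9-C4. No bond breaks. In the same step, O3-C8 drops to a single bond, C2-C9 drops to a single bond, C8-C2 rises to a double bond, and the triple bond C5-C4 becomes a double bond. The one group that is changed sits on C8: a methyl group in the methyl member, and in the pentafluorophenyl member a benzene ring with five fluorine atoms. C8 gains no bond and loses none; it stands directly next to O3, the atom that gains the bond to C5. The products are six-membered rings with one ring oxygen. Going round, the ring runs O3, C5, C4, C9, C2, C8, with O7 as the carbonyl oxygen on C9, the methyl group on C4 and the varied group on C8.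

Each structure is the one optimised at B3LYP-D3(BJ)/def2-SVP, whatever the level of its energy; the numbers compared are electronic energies in the gas phase; a barrier means, for both members, the height above the separated molecules; two barriers that lie 1.0 kcal/mol or less apart count as too close to call. The methyl member comes to a barrier of 25.9 kcal/mol at M06-2X/def2-TZVP, the pentafluorophenyl member to one of 24.4 kcal/mol; between the two lies a gap of 1.5 kcal/mol, the pentafluorophenyl member being the lower. At ωB97M-V/def2-TZVP, the methyl member has a barrier of 25.0 kcal/mol and the pentafluorophenyl member one of 23.4 kcal/mol; the pentafluorophenyl member's is the lower by 1.6 kcal/mol. The change from M06-2X/def2-TZVP to ωB97M-V/def2-TZVP moves the methyl member's barrier by -0.9 kcal/mol and the pentafluorophenyl member's by -1.0 kcal/mol: the gap (the pentafluorophenyl member's barrier less the methyl member's) goes from -1.5 kcal/mol to -1.6 kcal/mol and so moves by 0.1 kcal/mol. Taking the counted pairs of the class together, 333 pairs of 229 reactions, the same change of level moves a barrier by 0.9 kcal/mol in the median and a pair's gap by 0.3 kcal/mol, sizes without sign; eight of ten gaps move by 0.5 kcal/mol or less; the order that is called at M06-2X/def2-TZVP, in 231 pairs, stands at ωB97M-V/def2-TZVP in 212, is turned round in none and is too close to call in 19; this pair is one of those counted. When a further pair of the class is taken up, carry the gap over from M06-2X/def2-TZVP to ωB97M-V/def2-TZVP unchanged and allow 0.5 kcal/mol, which covers eight cases of ten; a single barrier is another matter: its median move, 0.9 kcal/mol, is at least twice the gap's, 0.3 kcal/mol; these numbers are on the change of level alone, not on how true either level is. The gap of this pair moves by 0.1 kcal/mol, which lies within the 0.5 kcal/mol that covers eight cases of ten; the pair's order holds: the pentafluorophenyl member has the lower barrier at M06-2X/def2-TZVP and at ωB97M-V/def2-TZVP.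

How often such an estimate holds was counted on some computed cases of the class; for further cases it may hold less often.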